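The question is which bonds change when this alkene meets this peracid, in what sequence they change, and where on the path the transition state lies.

In `C/[CH:10]=[CH:8]\OC(F)(F)F.N#Cc1cccc([C:4](=[O:6])[O:7][OH:2])c1>>C[C@@H:10]1[C@H:8](OC(F)(F)F)[O:2]1.N#Cc1cccc([C:4]([OH:6])=[O:7])c1`, the alkene carbon C8 bears the trifluoromethoxy group and its partner C10 bears the methyl group. In the peracid, O2 carries H2 and is bonded to O7, and O7 sits on the carbonyl carbon C4, whose double-bonded oxygen is O6. The ring attached to C4 has a cyano group in the meta position. In the drawn products O2 is bonded to both C8 and C10, and the former H2 sits on O6. Thus C10-O2, C8-O2 and H2-O6 form, while O2-H2 and O2-O7 break. As drawn, from left to right, this step is an epoxidation of an alkene by a peracid (the Prilezhaev reaction).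

From these structures the forecaster judged that the alkene would be only moderately activated, since the trifluoromethyl group should blunt the donation from the oxygen on C8. The forecaster reasoned that the cyano group would make O2 more electrophilic and lower the barrier. The forecaster reasoned that O2-O7 would lengthen first as the alkene attacked O2, and that H2 would leave O2 only once O6 was ready to accept it. The forecaster pictured a path in two stages with oxygen transfer first and the proton relay second. The transition state should lie early in an exothermic step.

In the calculation, barriers are counted from the complex of the two partners; unless something else is named they are given in electronic energy, in the gas phase, at B3LYP-D3(BJ)/def2-SVP. Throughout, by bond order is meant the Wiberg bond order in the IAO basis, by charge the IAO charge.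

Where does the transition state lie? The transition state comes at 37% of the stretch of the path in which the bonds change. Take the bonds around O2: 37% into the stretch of the path in which the bonds change, the electronic energy at B3LYP-D3(BJ)/def2-SVP in the gas phase stands at 17.7 kcal/mol above the complex of the two partners; C10-O2 is 2.11 Å long (bond order 0.29), C8-O2 is 2.07 Å long (0.28), H2-O6 is 1.61 Å long (0.16), O2-H2 is 1.01 Å long (0.71), O2-O7 is 1.83 Å long (0.51). The climb comes out as a 27.0 kcal/mol barrier in electronic energy above the complex of the two partners at ωB97M-V/def2-TZVP//B3LYP-D3(BJ)/def2-SVP in the gas phase, beside a 17.7 kcal/mol barrier in electronic energy above the complex of the two partners at B3LYP-D3(BJ)/def2-SVP in the gas phase. The blind forecast of 13.0 kcal/mol for the barrier in electronic energy above the complex of the two partners at B3LYP-D3(BJ)/def2-SVP in the gas phase was 4.7 kcal/mol too low. On the state of the bonds at this saddle point, the blind forecast that the transition state would be early holds: the several forming and breaking bonds have made 27% of their change in bond order at the transition state, on average: by that measure (under 40% early, over 60% late) it is early; where it lies on the way, in per cent of the stretch, is another measure.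

Do the bonds change together or one after the other? The blind forecast that O2-O7 would change before O2-H2 along the path holds: along the path O2-H2 lags behind O2-O7. O2-O7 reaches half of its change at 39% of the stretch of the path in which the bonds change, and O2-H2 reaches half of its change at 80% of that stretch. For the two pairs of bonds at the carbons and at the hydrogen, along the path C10-O2 and C8-O2 change together, and along the path H2-O6 and O2-H2 change together. Regarding the shape of the whole path, the blind forecast that the path would run in two stages does not hold: the path has a single stage.

Now H2 and O6 are the atoms to look at, along with the two carbons on O2: 97% into the stretch of the path in which the bonds change, the electronic energy at B3LYP-D3(BJ)/def2-SVP in the gas phase stands at 34.4 kcal/mol below the complex of the two partners; C10-O2 is 1.59 Å long (bond order 0.84), C8-O2 is 1.54 Å long (0.86), H2-O6 is 1.00 Å long (0.70), O2-H2 is 1.61 Å long (0.15), O2-O7 is 2.32 Å long (0.02). At 97% of that stretch the path is not yet at its end: the energy there lies 21.6 kcal/mol above the minimum at the product end of the path. The step has a reaction energy in electronic energy between the minima at the two ends of the path at B3LYP-D3(BJ)/def2-SVP in the gas phase that comes to -56.0 kcal/mol.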